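Fluoro member: `O=[C:9]=[CH:8]F.C1C[CH:6]=[CH:4]O1>>O=[C:9]1[C@H:8](F)[C@H:6]2CCO[C@@H:4]12`. Chloro member: `O=[C:9]=[CH:8]Cl.C1C[CH:6]=[CH:4]O1>>O=[C:9]1[C@H:8](Cl)[C@H:6]2CCO[C@@H:4]12`. Taken from left to right as drawn, the one reaction is a [2+2] cycloaddition of a ketene with an alkene to a cyclobutanone and so is the other.

Same in both: the alkene partner, a five-membered ring with one oxygen in it. Its double bond runs between C4, which carries the ring oxygen, and C6. Next to it on the left-hand side stands a ketene, with C9 double-bonded to the carbonyl oxygen and to C8. The right-hand side is one molecule each time, a cyclobutanone fused to the oxygen ring and sharing C4 and C6 with it. New on the right, in both reactions: C8-C6 forms and C9-C4 forms. Gone are the double bonds: C8-C9 drops to a single bond, and C4-C6 drops to a single bond. The one group changed is the halogen, fluorine in the fluoro member and chlorine in the chloro member. On the left it sits on C8 of the ketene, on the right on C8 of the new ring: each time directly on an atom whose bonds change.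

Neither the kind of energy nor the level changes: each number is an electronic reaction energy at B3LYP-D3(BJ)/def2-SVP; lower means further towards the negative; at 1.0 kcal/mol or less apart, two reaction energies are too close to call; the same structures, those optimised in the gas phase, are used in both media; either member's reaction energy is a difference between the separate, relaxed molecules of the two sides: right-hand side less left-hand side. In the gas phase, -36.3 kcal/mol is computed as the reaction energy of the fluoro member, -30.5 kcal/mol as that of the chloro member: a difference of 5.8 kcal/mol, and the fluoro member lies lower. The fluoro member has a reaction energy of -38.2 kcal/mol in a conductor-like polarizable continuum model of acetonitrile, the chloro member one of -32.2 kcal/mol, so that the fluoro member lies 6.0 kcal/mol lower. Subtracting the fluoro member's reaction energy from the chloro member's gives the energy of a formal exchange: the chloro member's reaction forwards, the fluoro member's backwards. As the medium changes, the fluoro member's reaction energy shifts by -1.9 kcal/mol, the chloro member's by -1.7 kcal/mol; that takes the difference from +5.8 kcal/mol to +6.0 kcal/mol: a change of 0.2 kcal/mol. For this class the count runs over 45 pairs, which draw on 58 reactions: signs aside, the median is 1.5 kcal/mol for a reaction energy's shift and 0.5 kcal/mol for a difference's change, and 0.8 kcal/mol bounds the change in eight pairs out of ten; a lower member is named in the gas phase in 39 pairs; in the conductor-like model of acetonitrile that member stays lower in 39, gives way in none, and the call is too close in none; this pair is part of that count. Looking ahead to the next pair of this class, estimate the difference in the conductor-like model of acetonitrile by the one in the gas phase; eight times out of ten the two lie within 0.8 kcal/mol; the ranking is kept in 39 of 39 ranked pairs; single reaction energies are shifted at least twice as much, 1.5 kcal/mol against 0.5 kcal/mol in the median; agreement between the two settings is counted; the accuracy of the continuum model is a separate matter. Held against that rule, this pair's difference changes by 0.2 kcal/mol, within the rule's 0.8 kcal/mol; in the gas phase as in the conductor-like model of acetonitrile, the lower reaction energy belongs to the fluoro member.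

How often such an estimate holds was counted on some computed cases of the class; for further cases it may hold less often.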